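Notes to self on the ring-opening step. The forecaster pictured a six-membered cyclic array on seeing the structures, and it reasoned that the hydroxyl hydrogen would cross to the nitroso oxygen while the small ring opens.

What the drawings give before anything else. The reaction is `C[C:6]1([OH:4])C(N)=[CH:3]1.N[N:9]=[O:2]>>C[C:6](/C(N)=[CH:3]\[N:9](N)[OH:2])=[O:4]`. As for names, partner A is `C[C:6]1([OH:4])[CH:3]=C1N`, which bears H4, C3, O4 and C6, and partner B is `N[N:9]=[O:2]`, which bears O2 and N9. C6 carries a methyl group and the hydroxyl group. C3 is the ring carbon of the double bond that bears a hydrogen, and its neighbour across that double bond bears an amino group. The list of changes is short. N9-C3 forms. O2-H4 forms. C6-C3 breaks. O4-H4 breaks. In the product C6-O4 rises to a double bond and N9-O2 drops to a single bond. The atoms H4, O4, C6, C3, N9 and O2 make the ring of six.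

Now the reasoning toward the guesses. The forecaster reasoned that the amino group next to C3 would make C3 a nucleophilic carbon, and it thought that the nitroso nitrogen would be a good electrophile. The forecaster concluded that this pairing should be well matched. The forecaster argued that opening the three-membered ring, making a conjugated ketone and making a carbon-nitrogen bond should render the step markedly exothermic. From that the forecaster inferred that the transition state should come early. It expected the ring bond to be only moderately stretched there, and it expected H4 to stay closer to O4 than to O2. The forecaster thought that ring opening should make the stretch of the ring bond cheap, but it reasoned that reorganising four bonds at once would still cost something. The barrier was guessed on those two counts.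

Then the calculation, geometry before energy. The saddle point has N9-C3 at 2.14 Å and O2-H4 at 1.30 Å and C6-C3 at 2.03 Å and O4-H4 at 1.11 Å at the transition state. It carries a single imaginary frequency of 701i cm-1. In that mode, O2-H4 makes up 57% of the stretching of the four forming and breaking bonds in the imaginary mode, and O4-H4 makes up 35% of the stretching of the four forming and breaking bonds in the imaginary mode. For reference, the ring bond starts from a C6-C3 distance of 1.49 Å at the reactant end of the path.

How far has each bond changed? A convention is needed here: the bond orders are of Wiberg's kind, in the IAO basis and the charges are IAO charges, at B3LYP-D3(BJ)/def2-SVP. By that count, C6-C3 has covered 61% of the way to its product bond order at the transition state, and N9-C3 has covered 35% of the way to its product bond order. For the hydrogen, O2-H4 and O4-H4 are about equally far along at the transition state. Over the whole set, the four forming and breaking bonds have made 41% of their change in bond order on average at the transition state. On charge flow, partner A has given up 0.16 e of charge at the transition state.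

Now energies, with their convention: unless something else is named, an energy here is an electronic energy at M06-2X/def2-TZVP on geometries from B3LYP-D3(BJ)/def2-SVP in the gas phase, and a barrier is counted from the separated molecules. The calculation gives a barrier of 43.4 kcal/mol in electronic energy above the separated molecules at M06-2X/def2-TZVP//B3LYP-D3(BJ)/def2-SVP in the gas phase. On the geometry's own level it gives a barrier of 31.8 kcal/mol in electronic energy above the separated molecules at B3LYP-D3(BJ)/def2-SVP in the gas phase. Where does the cost sit? The calculation gives 48.5 kcal/mol of electronic energy to distort partner A into its transition-state shape at B3LYP-D3(BJ)/def2-SVP in the gas phase. For the other molecule it gives 5.7 kcal/mol of electronic energy to distort partner B into its transition-state shape at B3LYP-D3(BJ)/def2-SVP in the gas phase. Set against these is an electronic interaction energy of -22.3 kcal/mol between the two distorted partners at the transition state at B3LYP-D3(BJ)/def2-SVP in the gas phase.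

Verdicts, item by item. On the ring bond: the blind forecast of 1.98 Å for C6-C3 at the transition state came out 0.05 Å too short, which counts as a hit. On the hydrogen's new bond: the forecast of 1.35 Å for O2-H4 came out 0.05 Å too long, which counts as a hit. On the position of the saddle point: the blind forecast that the transition state would be early does not hold: the transition state is central. On the height: the blind forecast of 24.0 kcal/mol for the barrier in electronic energy above the separated molecules at M06-2X/def2-TZVP//B3LYP-D3(BJ)/def2-SVP in the gas phase came out 19.4 kcal/mol too low.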